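In `Fc1ccc([N:2]=[N+:5]=[N-:9])cc1.C[C:6](C)=[CH2:1]>>C[C:6]1(C)[N:2](c2ccc(F)cc2)[N:5]=[N:9][CH2:1]1` two bonds have to be made, N2-C6 and N9-C1, and none has to be broken outright. What is given up is bond order as drawn: N2-N5 drops to a single bond, and C6-C1 drops to a single bond. N9-N5 is drawn as a double bond on both sides of the arrow. The azide `[N-:9]=[N+:5]=[N:2]c1ccc(F)cc1` is a chain of three nitrogens: N2 carries the aromatic ring, whose fluorine stands para to it, the middle atom N5 bears a formal positive charge, and the terminal atom N9 bears a formal negative charge. The alkene `[CH2:1]=[C:6](C)C` has two different ends: C6 carries two methyl groups, and C1 is a methylene end with two hydrogens. Which nitrogen goes to which carbon can be read from the product as drawn, `C[C:6]1(C)[CH2:1][N:9]=[N:5][N:2]1c1ccc(F)cc1`: the aryl-bearing N2 is joined to C6, and the terminal N9 is joined to C1. N5 makes no new bond to carbon. Read around the product, the ring runs C6, N2, N5, N9, C1 and back to C6, five atoms in all. C6 now has four carbon or nitrogen neighbours, its two methyl groups, N2 and C1. The only double bond in this ring is N9-N5, and the product as drawn bears no formal charges. The aromatic ring and its fluorine stand outside the list of bonds that change. N2-C6 and N9-C1 form in the same step, and at its saddle point the reacting atoms form a ring of five atoms. How high does that saddle point stand?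

Each number in a solvent rests on single points at the gas-phase geometries, in electronic energy at B3LYP-D3(BJ)/def2-SVP, and is set against the gas phase; the barrier is counted from the complex of the two partners; up to 0.5 kcal/mol counts as about the same. For this cycloaddition the calculation finds a barrier of 20.2 kcal/mol in the gas phase. In acetonitrile the conductor-like model lowers the barrier by 0.2 kcal/mol and SMD lowers it by 1.1 kcal/mol: the first counts as about the same as in the gas phase. In toluene the conductor-like model lowers the barrier by 0.1 kcal/mol and SMD lowers it by 1.1 kcal/mol: the first counts as about the same as in the gas phase. Between the two solvents in the conductor-like model the barrier differs by 0.1 kcal/mol, which counts as about the same. The charges are IAO charges. The labelled atoms are the three azide nitrogens N2, N5 and N9 and the two alkene carbons C1 and C6; at them N2-C6 and N9-C1 form, while N2-N5 and C6-C1 each drop to a single bond. At the transition state the labelled atoms bear 0.23 e less charge, signs aside, than at the reactant end of the path. Take 100 steps computed alike whose labelled atoms bear over 0.10 e less charge, signs aside, at the transition state: acetonitrile in the conductor-like model lowers the barrier in 31 of them, leaves it about the same in 36 and raises it in 33; this step is among the 36 with about the same barrier; in SMD acetonitrile lowers this step's barrier.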